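Read the groups around the reacting atoms off the drawing: `C[C:3](/N=[CH:7]\[C:2](C)=O)=[O:4]>>C[C:3]1([O:4][C:2](C)=O)N=[CH:7]1`. In this step, as in every member of its class, a carbon-carbon bond forms, a carbon-oxygen bond forms, a carbon-carbon bond breaks and a carbon-oxygen double bond becomes a single bond; the members are steps that start from one molecule, all from two public data sets and recomputed here. Membership goes by the changing bonds and by which of them share an atom, not by what else the molecule bears; the largest member has 10 non-hydrogen atoms.

What do you find on each reacting atom? C3 is a carbonyl carbon with a methyl group, a double bond to O4 and a bond to the nitrogen. That nitrogen is joined by a double bond to C7, a carbon carrying one hydrogen. Next to C7 stands C2, the carbon of a ketone, with a methyl group and a carbonyl oxygen of its own. The reactant is an open chain with no ring and no charge. Which bonds change? C3-C7 forms, joining the two carbons on either side of the nitrogen. C2-O4 forms, joining the ketone carbon to the oxygen of the other carbonyl group. C2-C7 breaks. C3-O4 drops to a single bond. At the saddle point the reacting atoms C3, O4, C2 and C7 form a ring of four atoms. What does the product hold that is new? It holds a three-membered ring of C3, C7 and the nitrogen. C3 now bears a methyl group and the ester oxygen O4, and C2 is the carbonyl carbon of that acetate ester.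

Counted from the minimum at the reactant end of the path: electronic energies, gas phase, geometries from B3LYP-D3(BJ)/def2-SVP throughout. This step's barrier reads 76.0 kcal/mol at B3LYP/def2-SVP and 76.6 kcal/mol at B3LYP-D3(BJ)/def2-SVP, a move by +0.6 kcal/mol. Eight of ten of the 119 steps of its class computed alike show a move between -1.0 kcal/mol and +0.4 kcal/mol, with a median of -0.1 kcal/mol: this step lies over the upper end of that span. A small median move, -0.1 kcal/mol: the allowance is what to mind; take the barrier at B3LYP/def2-SVP of a next step computed alike and add the median of its class; the barrier at B3LYP-D3(BJ)/def2-SVP should lie within 0.9 kcal/mol of that: of the steps counted, eight of ten or more bear that out. With nothing added this step's barriers at B3LYP/def2-SVP and at B3LYP-D3(BJ)/def2-SVP lie 0.6 kcal/mol apart; with the median added the sum reads 75.9 kcal/mol and misses by 0.7 kcal/mol: within the allowance; here the barrier at B3LYP/def2-SVP taken as it is lies nearer than the sum; the allowance is the longer of the span's two sides from the median, so a step beyond the end nearer the median can still lie within the allowance. This step belongs to the 119 steps counted.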